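The forecaster thought of the short tether on seeing the two structures. I read them before anything else: `NC(=O)[C:4](/[CH:2]=[CH:6]/COC[CH:1]=[CH2:3])=[CH2:5]>>NC(=O)[C:4]1=[CH:2][C@H:6]2COC[C@@H:1]2[CH2:3][CH2:5]1`. I start at the left. C5, C4, C2 and C6 make a chain of four carbons, with double bonds from C4 to C5 and from C2 to C6. The carboxamide group stands on C4. C6 carries a methylene, then the ether oxygen, then a second methylene, then C1. C1 is double-bonded to C3, a terminal carbon.

Now the right side. C6-C1 forms. C5-C3 forms. One new ring has six members: C4, C2, C6, C1, C3 and C5. The other has five, with the oxygen in it. C2-C4 rises to a double bond. C6-C2 and C4-C5 drop to single bonds, and C1-C3 drops to a single bond as well. That settles the bookkeeping. As drawn, from left to right, this step is an intramolecular Diels-Alder reaction.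

Next, the forecaster's reasoning. The forecaster thought the carboxamide on the inner diene carbon would be only moderately withdrawing. It judged the electronic match with a plain, unactivated terminal alkene to be weak. It reasoned that the reaction would depend mainly on being tethered. The forecaster expected the tether to hold C6 and C1 close from the start. That bond should be the shorter one at the saddle point, it reasoned, while C5-C3 should trail. It also reasoned that both partial bonds would be short of full formation yet distant from the reactant separation. A transition state in the middle of the path was expected.

I commit to the climb now. Unless the sentence names something else, read every energy as enthalpy at ωB97M-V/def2-TZVP on geometries from B3LYP-D3(BJ)/def2-SVP in the gas phase and every barrier as measured from the reactant at its lowest located minimum. With the saddle point and the minima on both sides kept as optimised at B3LYP-D3(BJ)/def2-SVP, the barrier in enthalpy above the reactant at its lowest located minimum in the gas phase comes to 18.1 kcal/mol at B3LYP-D3(BJ)/def2-SVP, 23.1 kcal/mol at B3LYP/6-31G(d), 22.2 kcal/mol at M06-2X/def2-TZVP, 17.0 kcal/mol at PBE0-D3(BJ)/def2-TZVP and 22.7 kcal/mol at ωB97M-V/def2-TZVP. The blind forecast of 24.0 kcal/mol for the barrier in enthalpy above the reactant at its lowest located minimum at ωB97M-V/def2-TZVP//B3LYP-D3(BJ)/def2-SVP in the gas phase proved 1.3 kcal/mol too high, which counts as a hit.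

I go on to the end of the path, where the calculation has a -36.9 kcal/mol reaction energy between the reactant and the product, each at its lowest located minimum, in enthalpy at ωB97M-V/def2-TZVP//B3LYP-D3(BJ)/def2-SVP in the gas phase.

Back to the saddle point, which has a trans ring fusion. Now C6-C1 as a length. The optimised structure has C6-C1 measuring 1.53 Å at the product end of the path, against C6-C1 measuring 2.26 Å at the transition state. The forecast of 2.18 Å for C6-C1 proved 0.08 Å too short, which counts as a hit.

The same check for the other new bond. Here I find C5-C3 measuring 1.54 Å at the product end of the path, against C5-C3 measuring 2.29 Å at the transition state. The forecast of 2.32 Å for C5-C3 proved 0.03 Å too long, which counts as a hit.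

I turn to electron counts, where the bond orders are of Wiberg's kind, in the IAO basis and the charges are IAO charges, at B3LYP-D3(BJ)/def2-SVP. For the new bonds I write down C6-C1 with a bond order of 0.29 at the transition state and C5-C3 with a bond order of 0.35. The old chain carries C2-C4 with a bond order of 1.30, C6-C2 with a bond order of 1.53 and C4-C5 with a bond order of 1.49. The terminal alkene has C1-C3 with a bond order of 1.56.

Two atoms for the charges. At one tether end I see a charge of -0.13 e on C6 at the reactant end of the path, beside a charge of -0.12 e on C6 at the transition state. At the terminal alkene carbon I see a charge of -0.28 e on C3 at the reactant end of the path, beside a charge of -0.29 e on C3 at the transition state.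

Now the course of the path. The path runs in one stage, and along the path C5-C3 and C6-C1 change together. C6-C1 has made 30% of its change in bond order at the transition state, and C5-C3 has made 34% of its change in bond order. At the transition state, C5-C3 and C6-C1 are about equally far along. The calculation gives a synchronicity of 0.94 at the transition state. On average the two forming bonds stand at 32% of their change in bond order at the transition state. The blind forecast that the transition state would be central does not hold: the saddle point is early.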